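`[CH:1]#[N+:6][NH-:4].CCO[C:9]#[CH:5]`

Two bonds have to be made in this step, C1-C9 and N4-C5, and none has to be broken. C1 is the carbon end and N4 the nitrogen end of the three-atom chain of `[CH:1]#[N+:6][NH-:4]`, with N6 between them. C9 and C5 are the two carbons of the triple bond in `CCO[C:9]#[CH:5]`, and C9 carries the ethoxy group. The new bonds join both ends of the chain to both alkyne carbons, so a five-membered ring closes, drawn as `CCO[c:9]1[cH:1][n:6][nH:4][cH:5]1`.

All of this can be read off the structures; the height of the barrier cannot. How high is the saddle point, in which kind of energy, and counted from where? One stationary point can be given several values, and each value needs its convention stated. For what comes next, barriers are counted from the separated molecules; unless something else is named they are given in electronic energy, in the gas phase, at ωB97M-V/def2-TZVP//B3LYP-D3(BJ)/def2-SVP. On that footing the calculation gives a 9.9 kcal/mol barrier in electronic energy above the separated molecules at ωB97M-V/def2-TZVP//B3LYP-D3(BJ)/def2-SVP in the gas phase.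

The kind of energy is varied to begin with, while the zero is kept. With the vibrational ground level included, the cycloaddition has a 10.7 kcal/mol barrier in electronic energy with zero-point energy above the separated molecules at ωB97M-V/def2-TZVP//B3LYP-D3(BJ)/def2-SVP in the gas phase. The thermal terms then lead to a 10.2 kcal/mol barrier in enthalpy above the separated molecules at ωB97M-V/def2-TZVP//B3LYP-D3(BJ)/def2-SVP in the gas phase. What does the step to free energy do? At the level of the geometry, going from electronic energy to free energy (harmonic, 1 atm) at B3LYP-D3(BJ)/def2-SVP in the gas phase raises the barrier, counted from the separated molecules, by 11.7 kcal/mol. The corresponding value for the saddle point is a 21.6 kcal/mol barrier in free energy (harmonic, 1 atm) above the separated molecules at ωB97M-V/def2-TZVP//B3LYP-D3(BJ)/def2-SVP in the gas phase. How far does the handling of the softest vibrations matter? When they are treated separately, the computed result is a 22.1 kcal/mol barrier in free energy (low modes after Grimme, 1 atm) above the separated molecules at ωB97M-V/def2-TZVP//B3LYP-D3(BJ)/def2-SVP in the gas phase.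

There remains the standard state. The standard state of a free energy for dissolved species is the reference concentration, by convention one mole per litre, at which each species is taken to be present. With the harmonic treatment and this reference, the two reactants face a 19.7 kcal/mol barrier in free energy (harmonic, 1 M) above the separated molecules at ωB97M-V/def2-TZVP//B3LYP-D3(BJ)/def2-SVP in the gas phase.

The other choice is the starting point of the count. From where else can the barrier of two partners be counted? Which zero is meant has to be said with every value. Taken from the complex, the calculation finds a 13.0 kcal/mol barrier in electronic energy above the complex of the two partners at ωB97M-V/def2-TZVP//B3LYP-D3(BJ)/def2-SVP in the gas phase. The free energy from the same zero comes out as a 16.7 kcal/mol barrier in free energy (harmonic, 1 M) above the complex of the two partners at ωB97M-V/def2-TZVP//B3LYP-D3(BJ)/def2-SVP in the gas phase. How far apart do the two zeros lie at the level of the geometry? There, counted from the complex of the two partners the barrier in electronic energy at B3LYP-D3(BJ)/def2-SVP in the gas phase is 4.2 kcal/mol higher than counted from the separated molecules. The depth of the complex is no sharp number here: in a double-zeta basis close partners borrow each other's basis functions, and that lowers both the complex and the transition state by a few kcal/mol against the separated molecules.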